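Question: for the step `C[C:4]1=[C:9](c2ccccc2Cl)[CH2:1][N:8]=[N:2][CH2:3]1>>C[C:4]([C:9](c1ccccc1Cl)=[CH2:1])=[CH2:3].[N:8]#[N:2]`, how far along its path does the saddle point lie, and where does that place the step among others of its class?

The bonds that must break are C1-N8 and C3-N2; no new connection forms between atoms that were apart, and what is made is bond order: C1-C9 and C4-C3 each rise to a double bond, N2-N8 rises to a triple bond, and C9-C4 drops to a single bond. The step drawn here, read from left to right, is a retro-Diels-Alder loss of dinitrogen from a 3,6-dihydropyridazine to a diene.

The reactant, `C[C:4]1=[C:9](c2ccccc2Cl)[CH2:1][N:8]=[N:2][CH2:3]1`, is a six-membered ring of four carbon atoms and two nitrogen atoms, with C1, N8, N2, C3, C4 and C9 in that order around the ring. N8 and N2 stand next to each other and are joined by a double bond. C4 and C9 are joined by the other double bond of the ring. C1 and C3 are the two methylene groups that link these two double bonds: C1 stands between C9 and N8, and C3 stands between C4 and N2. Each of them carries two hydrogen atoms and no other group.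

The substituents sit on the two alkene carbons of the ring, one atom away from the breaking bonds. C4 bears a methyl group. C9 bears a phenyl ring with a chlorine atom on the ring carbon next to the one attached to C9. As drawn, then, the two ends of the ring differ: C1 is the neighbour of the aryl-bearing C9, and C3 is the neighbour of the methyl-bearing C4.

Cutting C1-N8 and C3-N2 releases the nitrogen pair as dinitrogen, `[N:8]#[N:2]`, with N8 and N2 still bonded to each other. The four carbon atoms C1, C9, C4 and C3 stay in one piece and open into the chain of the diene `[CH2:3]=[C:4](C)[C:9](=[CH2:1])c1ccccc1Cl`. In that diene C1 and C3 are the two methylene ends, and C9 and C4 are the inner carbons, joined by a single bond. The methyl group stays on C4 and the chlorophenyl group stays on C9, and the aryl ring keeps all of its own bonds, including the one to chlorine.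

How far a bond has come means the share that it has made of its change in Wiberg bond order between the path's two ends; energies are electronic, at B3LYP-D3(BJ)/def2-SVP, in the gas phase, counted from the minimum at the reactant end of the path. 11.7 kcal/mol is the barrier, -29.6 kcal/mol the reaction energy. At the saddle point C1-N8 measures 1.81 Å (bond order 0.60) and C3-N2 measures 1.88 Å (bond order 0.56). At the saddle point the two breaking bonds have come 40% of their way on the mean; its class, 274 steps computed alike, has a median of 38%, with eight of ten from 35% to 41%: this step lies at the upper edge of that span, within a point of its end. Cut in two at their median reaction energy, -31.5 kcal/mol, these steps stand so: the more downhill half has its saddle points at a median of 38%, the other half at 39%: within a point of each other: in this class the two halves do not part; this step is of the less downhill half. Taken class by class, 87 classes computed alike: the classes' saddle points lie at a median of 27% in the third with the most downhill median reaction energies (-107.9 kcal/mol to -31.5 kcal/mol), 39% in the middle third, 51% in the third at the uphill end (-9.5 kcal/mol to +39.7 kcal/mol); this step's class, at -31.5 kcal/mol, belongs to the first third; for related steps textbooks know this direction, the more downhill the earlier the saddle point, as the Hammond postulate. In this step's class the bonds have come within 3 points of the class's median in eight of ten or more of the steps: so much to allow for on a next step of the class.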